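Which bonds have to be made and broken in `C[Si:1](C)(C)[O:4]/[CH:7]=[CH:3]\[CH:6]=[N:2]\C1CC1>>C[Si:1](C)(C)[N:2](C1CC1)/[CH:6]=[CH:3]\[CH:7]=[O:4]`? N2-Si1 forms and O4-Si1 breaks.

As drawn, from left to right, this step is a 1,5-shift of a silyl group from oxygen to nitrogen.

What is the molecule on the left? It is an open chain of five atoms, running O4, C7, C3, C6, N2, with a trimethylsilyl group on O4 and a cyclopropyl group on N2. C7 and C3 share a double bond, and C6 and N2 share another, which makes N2 an imine nitrogen and O4 the oxygen of a silyl enol ether.

What is the molecule on the right? The five atoms of the chain stand in the same sequence, with Si1 now on N2. N2 is an enamine nitrogen with three single bonds, and O4 is the oxygen of an aldehyde at C7.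

What becomes of the bonds between the two ends? N2-C6 drops to a single bond and C6-C3 rises to a double bond. C3-C7 drops to a single bond and C7-O4 rises to a double bond.

How is the chain drawn on each side? On the left, O4 and C6 stand cis across the C3-C7 double bond. On the right, N2 and C7 stand cis across the C6-C3 double bond.

A single level serves throughout, B3LYP-D3(BJ)/def2-SVP in the gas phase, for geometries and harmonic frequencies too; in this class one molecule becomes another; for both reaction energies the reactant side's energy is taken off the product side's: a difference between the reactant and the product, each at its lowest located minimum. In electronic energy the reaction energy is 1.9 kcal/mol, with zero-point energy 2.9 kcal/mol: this step's correction comes to +1.0 kcal/mol. Zero-point energy is what vibrations hold even at absolute zero; as many molecules leave as entered, and what changes is how stiff the vibrations are. Over 14,077 computed steps of every class in which one molecule becomes another (up to 26 non-hydrogen atoms), 0.0 kcal/mol is the median correction, and from -0.9 kcal/mol to +1.8 kcal/mol lie four in five; for a step whose class is not counted, that gives: the electronic reaction energy as it stands, margin 1.8 kcal/mol. Among 66 counted steps of this class the median correction is +0.7 kcal/mol; +0.3 kcal/mol to +1.0 kcal/mol holds four in five; the step told here stands at the upper end of that range. For a further step of the class: add 0.7 kcal/mol to its electronic reaction energy to obtain the one with zero-point energy; margin 0.4 kcal/mol, as far as that range reaches from the median; the two margins come from how far the corrections scatter; the error of the level itself is in neither. Worked on this step, the rule by the count of molecules keeps 1.9 kcal/mol; computed: 2.9 kcal/mol; 1.0 kcal/mol apart, inside the count's margin of 1.8 kcal/mol. By the class's rule the estimate is 1.9 kcal/mol plus 0.7 kcal/mol, or 2.6 kcal/mol: a gap of 0.3 kcal/mol to the computed 2.9 kcal/mol, inside that rule's margin of 0.4 kcal/mol; the nearer estimate is the class's.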